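In `CC1(C)C[C@H:6]2[CH:9]=[CH:8][C@@H:5]1[C:7](=O)[O:1]2`, C5 carries the carbonyl carbon C7 and stands next to the ring carbon with two methyl groups, while C6 carries the ring oxygen O1 and stands next to a methylene group. C7 and O1 are bonded to each other. C8 and C9 share a double bond, with C8 on C5 and C9 on C6.

The step as drawn is `CC1(C)C[C@H:6]2[CH:9]=[CH:8][C@@H:5]1[C:7](=O)[O:1]2>>O=[C:7]=[O:1].CC1(C)C[CH:6]=[CH:9][CH:8]=[CH:5]1`. As drawn, from left to right, this step is a retro-Diels-Alder loss of carbon dioxide from the bicyclic adduct of a 2-pyrone and an alkene. Two bonds break, C5-C7 and C6-O1. C5-C8 rises to a double bond, C9-C6 rises to a double bond and O1-C7 rises to a double bond, while C8-C9 drops to a single bond. Carbon dioxide leaves, and the remaining ring stays behind as a diene.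

How high is the saddle point of this step, and which number is meant when one speaks of the barrier? The setting, unless another is named: electronic energy, ωB97M-V/def2-TZVP//B3LYP-D3(BJ)/def2-SVP, the gas phase, with a barrier measured from the reactant at its lowest located minimum. The calculation finds a barrier of 38.1 kcal/mol at ωB97M-V/def2-TZVP//B3LYP-D3(BJ)/def2-SVP in the gas phase, in electronic energy, above the reactant at its lowest located minimum.

What happens to that number once the molecule is allowed its vibrations? With the zero-point term counted, the step has a barrier of 35.5 kcal/mol at ωB97M-V/def2-TZVP//B3LYP-D3(BJ)/def2-SVP in the gas phase, in electronic energy with zero-point energy, above the reactant at its lowest located minimum.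

And with the thermal terms? Enthalpy brings a barrier of 35.9 kcal/mol at ωB97M-V/def2-TZVP//B3LYP-D3(BJ)/def2-SVP in the gas phase, in enthalpy, above the reactant at its lowest located minimum. Free energy, with every vibration treated as harmonic, brings a barrier of 35.0 kcal/mol at ωB97M-V/def2-TZVP//B3LYP-D3(BJ)/def2-SVP in the gas phase, in free energy (harmonic, 1 atm), above the reactant at its lowest located minimum. Put as a shift, at B3LYP-D3(BJ)/def2-SVP in the gas phase, free energy (harmonic, 1 atm) in place of electronic energy lowers the barrier, counted from the reactant at its lowest located minimum, by 3.1 kcal/mol.

How are the soft vibrations handled? The treatment of low modes after Grimme gives each vibration an entropy between that of a harmonic oscillator and that of a free rotor, the closer to the rotor the softer the vibration, and it leaves zero-point energy and enthalpy harmonic. Treated in this way, the step has a barrier of 35.1 kcal/mol at ωB97M-V/def2-TZVP//B3LYP-D3(BJ)/def2-SVP in the gas phase, in free energy (low modes after Grimme, 1 atm), above the reactant at its lowest located minimum.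

What remains to vary in the free energy is the standard state. The harmonic treatment then gives a barrier of 35.0 kcal/mol at ωB97M-V/def2-TZVP//B3LYP-D3(BJ)/def2-SVP in the gas phase, in free energy (harmonic, 1 M), above the reactant at its lowest located minimum. With the low modes after Grimme, the step has a barrier of 35.1 kcal/mol at ωB97M-V/def2-TZVP//B3LYP-D3(BJ)/def2-SVP in the gas phase, in free energy (low modes after Grimme, 1 M), above the reactant at its lowest located minimum.

From where is all this counted? The step starts from one molecule, with no second partner and no complex to consider. The path, however, has a minimum of its own at the reactant end, and that minimum is a separate starting point. Counting from there, the calculation has a barrier of 38.1 kcal/mol at ωB97M-V/def2-TZVP//B3LYP-D3(BJ)/def2-SVP in the gas phase, in electronic energy, above the minimum at the reactant end of the path.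

Where does the step lead? It has a reaction energy of -4.3 kcal/mol at ωB97M-V/def2-TZVP//B3LYP-D3(BJ)/def2-SVP in the gas phase, in electronic energy, between the minima at the two ends of the path. It also has a reaction energy of -7.7 kcal/mol at B3LYP-D3(BJ)/def2-SVP in the gas phase, in electronic energy, between the minima at the two ends of the path.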